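A fluorine on one carbon of the heterodiene and a ring oxygen right beside one alkene carbon: those are the groups that stand at the reacting atoms in `F[C:4](=[CH2:1])[CH:2]=[O:6].C1C[CH:9]=[CH:7]O1>>F[C:4]1=[CH:2][O:6][C@H:9]2CCO[C@H:7]2[CH2:1]1`. The step drawn here, read from left to right, is a hetero-Diels-Alder reaction of a heterodiene with an alkene. The heterodiene is `[CH2:1]=[C:4](F)[CH:2]=[O:6]`, an unsaturated aldehyde with the chain O6, C2, C4, C1. O6 is the carbonyl oxygen, and C2 is the aldehyde carbon, which carries one hydrogen. C4 stands between C2 and C1, bears the fluorine and is double-bonded to C1. C1 is a methylene end. The alkene is `[CH:9]1=[CH:7]OCC1`, a five-membered ring of one oxygen and four carbons. Its double bond joins C7 to C9. C7 carries one hydrogen and is bonded to the ring oxygen. C9 carries one hydrogen as well and is bonded to a ring methylene group, and a second methylene group links that one back to the ring oxygen. Two bonds form: C1-C7 joins the methylene end to the carbon beside the ring oxygen, and O6-C9 joins the carbonyl oxygen to the alkene carbon that bears the ring methylene group. C4 takes on no new partner. C4-C2 rises to a double bond. C1-C4, C2-O6 and C7-C9 each drop to a single bond. The transition state is exo, and its reacting atoms form a ring of six atoms. The product `F[C:4]1=[CH:2][O:6][C@H:9]2CCO[C@H:7]2[CH2:1]1` has a new six-membered ring made of C1, C4, C2, O6, C9 and C7, fused to the original five-membered ring along C7-C9. In it, the fluorine stands on a ring double bond, O6 bridges C2 and C9, and C1 is a methylene group between C4 and C7. Barriers from the separated molecules, in electronic energy, in the gas phase, on geometries optimised at B3LYP-D3(BJ)/def2-SVP. The barrier of this step: 19.1 kcal/mol at B3LYP-D3(BJ)/def2-SVP; 22.7 kcal/mol at B3LYP-D3(BJ)/def2-TZVP; the move, +3.6 kcal/mol. In its class, 153 steps computed alike, the same change comes to +3.8 kcal/mol in the median and to between +3.0 kcal/mol and +4.5 kcal/mol in eight of ten: this step lies inside that span. A next step of this class computed alike: its barrier at B3LYP-D3(BJ)/def2-SVP plus the class's median, give or take 0.8 kcal/mol, is what to expect at B3LYP-D3(BJ)/def2-TZVP: it held in eight of ten or more of these steps. This step's own sum, 22.9 kcal/mol, misses its barrier at B3LYP-D3(BJ)/def2-TZVP by 0.2 kcal/mol: within the allowance.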